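Every nitrogen of the three-atom chain on the left carries one methyl group, and the alkyne on the right carries a furan ring at one end and a hydrogen at the other: `C/[N:3]=[N+:2](\C)[N-:1]C.c1coc([C:9]#[CH:6])c1>>C[N:3]1[N:2](C)[N:1](C)[C:9](c2ccco2)=[CH:6]1`. As drawn, from left to right, this step is a 1,3-dipolar cycloaddition of an azimine to an alkyne.

The azimine `C/[N:3]=[N+:2](\C)[N-:1]C` is an open chain of three nitrogens. N3 is the neutral end: it has its methyl group and a double bond to N2. N2, in the middle, bears the formal positive charge and its own methyl group, with four bonds in all. N1 is the other end: it bears the formal negative charge, a methyl group and a single bond to N2. The partner `[CH:6]#[C:9]c1ccco1` is a terminal alkyne. C6 is the terminal carbon and bears one hydrogen. C9 is the inner carbon, and its substituent is the furan ring, attached through the ring carbon next to the ring oxygen. That furan ring has four carbons and one oxygen, and none of its bonds stands among those that change.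

Two bonds form, and each joins an end of the chain to an end of the alkyne. N3-C6 forms at the carbon that bears hydrogen; N1-C9 forms at the carbon that bears the furan ring. N3-N2 drops to a single bond, and C6-C9 drops to a double bond. N1 and N2 are joined by a single line on both sides of the arrow. No bond breaks as drawn, and no atom leaves.

In the product `C[N:3]1[CH:6]=[C:9](c2ccco2)[N:1](C)[N:2]1C` the new ring has three nitrogens in a row and two carbons. It carries no formal charges: N1, N2 and N3 each bear three single bonds, one of them to a methyl group. C9 bears the furan ring, C6 bears its hydrogen, and these two carbons share the double bond of the new ring.

Both barriers count from the separated molecules, at B3LYP-D3(BJ)/def2-SVP, with geometries and harmonic frequencies of that level, as ideal gases at 298.15 K and 1 atm each; in this class two molecules meet at the saddle point. Added here are the changes in zero-point energy and thermal enthalpy and the entropy term, which is minus the temperature times the change in entropy. 19.2 kcal/mol in electronic energy, 31.9 kcal/mol in free energy: a correction of +12.7 kcal/mol. By itself the entropy term is +12.5 kcal/mol: two molecules that moved freely are one unit at the saddle point, and that motion is now vibration. Over 338 counted reactions of the class: a median of +13.7 kcal/mol, +12.1 kcal/mol to +14.7 kcal/mol for four in five; here it lies inside that range. A margin of 1.6 kcal/mol around the electronic barrier plus 13.7 kcal/mol took in at least four in five of these reactions: keep it for a further reaction. This reaction's own sum, 32.9 kcal/mol, misses the computed 31.9 kcal/mol by 1.0 kcal/mol: inside the margin.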